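In the step `Fc1ccccc1[C:6]#[N+:4][CH-:2][C:5](C1CC1)=[O:1]>>Fc1ccccc1-[c:6]1[o:1][c:5](C2CC2)[cH:2][n:4]1`, one bond has to be made, C6-O1, and none has to break outright. The atoms run in a chain from O1 through C5, C2 and N4 to C6, so joining the two ends closes a ring. The bonds inside that chain are rewritten as well. C5-O1 drops to a single bond and C2-C5 rises to a double bond. C6-N4 is drawn as a triple bond on the left and stands as a ring bond on the right. The reactant carries a formal positive charge on N4 and a formal negative charge on C2, and the product as drawn carries neither. C5 bears the cyclopropyl group and C6 the fluorophenyl ring, on both sides of the arrow.

As drawn, from left to right, this step is a ring closure of a C-acyl nitrile ylide to an oxazole.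

How high is the barrier to this closure, from which starting point is that height counted, and how far does the number move from one level to the next on the same structures? And how much energy lies between the two ends of the path?

Throughout, unless the sentence names something else, read every energy as electronic energy at ωB97M-V/def2-TZVP on geometries from B3LYP-D3(BJ)/def2-SVP in the gas phase and every barrier as measured from the reactant at its lowest located minimum. In the calculation, the ring closure has a barrier of 0.8 kcal/mol in electronic energy above the reactant at its lowest located minimum at ωB97M-V/def2-TZVP//B3LYP-D3(BJ)/def2-SVP in the gas phase.

The reactant is drawn as a single molecule. Two starting points on its side of the path are in play: its lowest minimum and the minimum at the end of the path itself. From the second of these, the calculation finds a barrier of 0.8 kcal/mol in electronic energy above the minimum at the reactant end of the path at ωB97M-V/def2-TZVP//B3LYP-D3(BJ)/def2-SVP in the gas phase.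

What happens when the geometries stay and the level of theory changes? Level after level on the same structures (the saddle point and the minima on both sides, from B3LYP-D3(BJ)/def2-SVP), the barrier in electronic energy above the reactant at its lowest located minimum in the gas phase reads 1.2 kcal/mol at B3LYP-D3(BJ)/def2-SVP, 2.3 kcal/mol at M06-2X/6-311+G(d,p), 1.4 kcal/mol at PBE0-D3(BJ)/def2-SVP, 1.5 kcal/mol at ωB97X-D/6-311+G(d,p) and 0.8 kcal/mol at ωB97M-V/def2-TZVP. Two of these values can be set directly against the level that supplied the geometries. Set against B3LYP-D3(BJ)/def2-SVP, PBE0-D3(BJ)/def2-SVP//B3LYP-D3(BJ)/def2-SVP moves the barrier, counted from the reactant at its lowest located minimum, by 0.2 kcal/mol: the two values count as about the same; both barriers are in electronic energy in the gas phase. Set against B3LYP-D3(BJ)/def2-SVP, ωB97X-D/6-311+G(d,p)//B3LYP-D3(BJ)/def2-SVP moves the barrier, counted from the reactant at its lowest located minimum, by 0.3 kcal/mol: the two values count as about the same; both barriers are in electronic energy in the gas phase.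

The path ends at `Fc1ccccc1-c1ncc(C2CC2)o1`, a molecule with a five-membered ring. The step shows a reaction energy of -36.1 kcal/mol in electronic energy between the minima at the two ends of the path at B3LYP-D3(BJ)/def2-SVP in the gas phase. It has a reaction energy of -44.3 kcal/mol in electronic energy between the minima at the two ends of the path at ωB97M-V/def2-TZVP//B3LYP-D3(BJ)/def2-SVP in the gas phase.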